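Take the reactant end of the path, before any bond has started to change. The reaction as drawn is `O=[N+]([O-])c1ccc([C:3]2=[CH:8][C@H:9]3O[C@@H:6]2[CH:1]=[CH:5]3)cc1>>O=[N+]([O-])c1ccc(-[c:3]2[cH:8][cH:9]o[cH:6]2)cc1.[CH:5]#[CH:1]`. As drawn, from left to right, this step is a retro-Diels-Alder loss of an alkyne from a 7-oxanorbornadiene to a furan.

The reactant is a bicycle of six ring carbons and one ring oxygen. C6 and C9 are its bridgeheads, each bearing one hydrogen, and three bridges join them: the oxygen atom, the pair C3 and C8 joined by a double bond, and the pair C1 and C5, also joined by a double bond. Any two of these bridges make a ring: the oxygen with either carbon pair gives a five-membered ring, and the two carbon pairs give a six-membered ring.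

The one substituent stands on a reacting atom. C3 carries a phenyl ring, and that ring bears a nitro group para to C3, drawn with a positive nitrogen and a negative oxygen. C8, C1 and C5 each carry one hydrogen. The two bridgeheads differ as drawn: C6 is bonded to the aryl-bearing C3, whereas C9 is bonded to C8, which bears hydrogen.

Read across the arrow, C9-C5 breaks and C6-C1 breaks. These two bonds hold the pair C1 and C5 to the bridgeheads, and that pair leaves as acetylene, with one hydrogen on each carbon. C1-C5 rises to a triple bond. The five-membered ring of C3, C8, C9, the oxygen and C6 stays behind as the furan. Written with localised bonds, C9-C8 rises to a double bond, C3-C6 rises to a double bond, and C8-C3 drops to a single bond. Both carbon-oxygen bonds of the bridge remain as the ring bonds to oxygen. Nothing new forms between atoms that stood apart in the reactant: two bonds break, and the other changes are changes of order.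

In the furan, C3 is a ring carbon one atom removed from the oxygen, with C6 between them, and C6, C8 and C9 each keep their hydrogen. These drawings establish the connectivity at the two ends of the path, and what lies between the ends is a matter for the calculation. The phenyl ring and its nitro group appear intact on both sides as drawn, bonded to C3 throughout.

Counted from the minimum at the reactant end of the path, the energies are electronic, at B3LYP-D3(BJ)/def2-SVP in the gas phase; how far a bond has come is measured by the share made of its change in Wiberg bond order from end to end of the path. This step's barrier is 36.7 kcal/mol and its reaction energy +12.1 kcal/mol. At the saddle point C9-C5 measures 2.24 Å (bond order 0.35) and C6-C1 measures 2.08 Å (bond order 0.43). The 90 steps of its class, computed alike, have a median of 60% for how far the two breaking bonds have come at the saddle point, and eight of ten lie between 59% and 62%; here it is 60% on the mean: this step lies at that median. Cut in two at their median reaction energy, +11.2 kcal/mol, these steps part so: the less uphill half has its saddle points at a median of 60%, the other half at 61%: in this class the two halves do not part clearly; this step is of the more uphill half. Three classes, computed alike and ordered by their median reaction energies, each with that median and, behind it, the median of how far the bonds have come at its saddle points: a Curtius rearrangement, 165 steps: -47.7 kcal/mol, 35%; a hetero-Diels-Alder reaction of a heterodiene with an alkene, 165 steps: -29.0 kcal/mol, 35%; this step's class, 90 steps: +11.2 kcal/mol, 60%. At the more reliable ωB97M-V/def2-TZVP the median reaction energy for the Curtius rearrangement would be about -56 kcal/mol in place of -47.7 kcal/mol.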